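What has to happen to the bonds in `C[O:4][C:3][CH2:2]c1cccc(C(F)(F)F)c1>>C[O:4]/[CH:3]=[CH:2]/c1cccc(C(F)(F)F)c1`?

H2-C3 has to form and H2-C2 has to break, and these are the two bonds that appear and disappear as drawn. The step drawn here, read from left to right, is a 1,2-shift of hydrogen in a singlet carbene.

Take the left-hand structure atom by atom. C3 is the carbene carbon: as drawn it has two bonds, one to O4 and one to C2, and it carries no hydrogen. O4 links C3 to a methyl group, so a methoxy group stands on the carbene carbon. C2 is a methylene carbon, bonded to C3, to H2, to a second hydrogen that carries no label, and to a benzene ring. That ring bears a trifluoromethyl group at the position meta to C2. The ring, its trifluoromethyl group and the methyl group on O4 stay untouched in the drawn change.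

Now look at the path of H2. It starts on C2 and ends on C3, and these two atoms are directly bonded to each other, so the hydrogen passes between neighbours. The unnamed hydrogen stays on C2. O4 is joined to C3 by a bond drawn single on both sides of the arrow.

In the product, C2-C3 rises to a double bond. C3 now bears the former H2, O4 and C2, while C2 bears its one hydrogen and the ring. As drawn, the methoxy group and the ring stand on opposite sides of this new double bond.

Both barriers count from the reactant at its lowest located minimum, at B3LYP-D3(BJ)/def2-SVP in the gas phase, with geometries and harmonic frequencies of that level; in this class one molecule passes through the saddle point. Zero-point energy is what a molecule's vibrations keep at absolute zero; a barrier takes in its change from starting point to saddle point. A correction of -1.8 kcal/mol leads from 18.7 kcal/mol in electronic energy to 16.9 kcal/mol with zero-point energy. 117 reactions counted for the class: a median correction of -2.0 kcal/mol, four in five between -2.6 kcal/mol and -1.6 kcal/mol. What to try on a further reaction of the class: take off 2.0 kcal/mol, allow a margin of 0.6 kcal/mol; at least four cases in five stayed inside that. What the median correction gives here, 16.7 kcal/mol, misses the computed 16.9 kcal/mol by 0.2 kcal/mol: inside the margin.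

How often such an estimate holds was counted on some computed cases of the class; for further cases it may hold less often.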